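Bonds to make and break in `C[CH:1]=O.N=[C:3]=[NH:8]>>[H]/N=[CH:3]/[NH:8][C:1](C)=O`: C3-H1 and N8-C1 form, C1-H1 breaks. In this step a carbon-hydrogen bond forms, a carbon-nitrogen bond forms, a carbon-hydrogen bond breaks and a carbon-nitrogen double bond becomes a single bond; the steps of its class, steps that start from two molecules, taken from a public data set and computed anew, all share this pattern of bonds between the same elements. For the class it counts which bonds change and which of them share an atom, nothing else in the molecules; no member has more than 9 non-hydrogen atoms.

One partner is acetaldehyde, `C[CH:1]=O`. Its carbonyl carbon C1 carries a methyl group, a doubly bonded oxygen and the aldehyde hydrogen H1. The other partner is the parent carbodiimide, `N=[C:3]=[NH:8]`, a chain of three heavy atoms with C3 in the middle. C3 carries no hydrogen and has a double bond to each nitrogen. One nitrogen is N8, the other has no label, and each bears one hydrogen of its own. Note for later use: H1 is the atom that changes partners, from C1 to C3. Of the two double bonds at C3, the one that reacts is the one to N8: N8-C3 drops to a single bond in the same step. At the saddle point the reacting atoms C1, H1, C3 and N8 form a ring of four atoms. The product is `[H]/N=[CH:3]/[NH:8][C:1](C)=O`. New in it is an amide link at N8-C1, which gives C1 the methyl group, the oxygen and N8 as its neighbours. N8 now bears its own hydrogen, C1 and C3. C3 now bears the former H1, N8 and a double bond to the unlabelled nitrogen.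

The two barriers are taken from the separated molecules; one level serves throughout, B3LYP-D3(BJ)/def2-SVP, for geometries and harmonic frequencies too; free energies are for ideal gases at 1 atm each, 298.15 K; in this class two molecules meet at the saddle point. The Gibbs free energy of activation is the electronic barrier plus the changes in zero-point energy and thermal enthalpy, plus the entropy term, which is minus the temperature times the change in entropy. In free energy the barrier of this step reads 55.6 kcal/mol, in electronic energy 44.8 kcal/mol: they differ by the correction, +10.8 kcal/mol. By itself the entropy term is +11.7 kcal/mol: two molecules that moved freely are one unit at the saddle point, and that motion is now vibration. 31 steps of the class are counted: their median correction is +11.3 kcal/mol, and four of five run from +10.3 kcal/mol to +13.1 kcal/mol; this step's correction lies inside that range. A margin of 1.8 kcal/mol around the electronic barrier plus 11.3 kcal/mol took in at least four in five of these steps: keep it for a further step. On this step the rule predicts 56.1 kcal/mol, the calculation finds 55.6 kcal/mol, 0.5 kcal/mol away, inside the margin. With the geometries unchanged, a better level, ωB97M-V/def2-TZVP, gives this step an electronic barrier of 52.6 kcal/mol.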